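Read off `CC[C:4](=[O:8])/[CH:7]=[C:1](/C)[O:6][CH:2]=O>>CC/[C:4]([O:8][CH:2]=O)=[CH:7]/[C:1](C)=[O:6]`, one bond has to be made and one has to be broken. O8-C2 forms. O6-C2 breaks. The step drawn here, read from left to right, is a 1,5-shift of an acyl group between the two oxygens of an enol ester of a 1,3-dicarbonyl compound.

Reactant: C4 is a ketone carbon. It bears an ethyl group, a double bond to O8 and a single bond to C7. C7 carries one hydrogen and is doubly bonded to C1. C1 bears a methyl group and O6, and O6 is the ester oxygen, singly bonded to C2. C2 is the carbon of a formyl group: one hydrogen and a doubly bonded oxygen that has no label. The C7-C1 double bond is drawn with C4 and O6 cis to each other and with the methyl group on C1 trans to C4.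

Four bonds change order as drawn. C4-C7 rises to a double bond and C1-O6 rises to a double bond. O8-C4 drops to a single bond and C7-C1 drops to a single bond. The ethyl group, the methyl group, the hydrogen on C7 and the hydrogen and unlabelled oxygen on C2 keep their places in the drawing.

Product: O8 is the new ester oxygen, bonded to C4 and to the formyl carbon C2. C4 now bears the ethyl group, O8 and a double bond to C7. C1 is now a ketone carbon, with O6 as its carbonyl oxygen. The new double bond is drawn with O8 and C1 cis to each other.

Both barriers are electronic energies in the gas phase, counted from the reactant at its lowest located minimum, on geometries from B3LYP-D3(BJ)/def2-SVP. The barrier of this step: 11.4 kcal/mol at B3LYP-D3(BJ)/def2-SVP; 12.5 kcal/mol at ωB97M-V/def2-TZVP; the move, +1.1 kcal/mol. The class's own record, 160 steps computed alike: a median move of +1.8 kcal/mol, eight of ten from +1.0 kcal/mol to +2.9 kcal/mol: this step lies inside that span. For a next step of this class computed alike: add the class's median to the barrier at B3LYP-D3(BJ)/def2-SVP and allow for 1.1 kcal/mol: so near the sum came to the barrier at ωB97M-V/def2-TZVP in eight of ten or more of these steps. Tried on this step: 13.2 kcal/mol expected, 12.5 kcal/mol found at ωB97M-V/def2-TZVP: off by 0.7 kcal/mol, inside the allowance.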